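A: Here is the problem. The reaction is `C[C@@H:4]([OH:3])[C@@H:5](N)[CH:9]=O>>C/[CH:4]=[CH:5]/N.O=[CH:9][OH:3]`: one molecule gives an enamine and formic acid. Barriers are counted from the reactant as the data set optimised it on its own; unless something else is named they are given in electronic energy, in the gas phase, at B3LYP-D3/TZVP. The energies are the RGD1 data set's own, at B3LYP-D3/TZVP; the set assigned the saddle point to this reaction with a trained classifier and reports no path followed from it at a DFT level; bond orders and charges are ours, at B3LYP-D3(BJ)/def2-SVP on the data set's geometries. How high is the barrier, and what are the lengths of the three forming and breaking bonds at the transition state?

B: Begin with the drawn structures. What is bonded to what?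

A: In the reactant C4 bears a methyl group and the hydroxyl oxygen O3. Its neighbour C5 bears the amino group and the aldehyde carbon C9. In the products O3 sits on C9, and C4 and C5 share a double bond.

B: So which bonds change?

A: C9-O3 forms. C5-C9 breaks, and C4-O3 breaks. C4-C5 rises to a double bond. The hydrogen on O3 stays on O3, so the hydroxyl group shifts as a whole unit.

B: What kind of transition state does that make?

A: O3, C4, C5 and C9 are the reacting atoms, and they close a ring of four atoms. The next question is how long the three ring bonds are at that point.

B: And?

A: The calculation gives lengths of 1.64 Å for C9-O3 and 1.78 Å for C5-C9 and 2.02 Å for C4-O3 at the transition state.

B: Lengths alone do not say how much bonding remains. Say what your bond orders mean, then give them.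

A: For the convention, the charges are IAO charges and the bond orders are of Wiberg's kind, in the IAO basis, at B3LYP-D3(BJ)/def2-SVP on the data set's geometries. The calculation gives a bond order of 0.63 for C9-O3 at the transition state and a bond order of 1.22 for C4-C5. For the two breaking bonds, the bond order of C5-C9 at the transition state, 0.59, is larger than that of C4-O3, 0.33.

B: How far has each bond come in its own change?

A: In shares of the change, C9-O3 stands at 54% of its change in bond order at the transition state, C5-C9 stands at 38% of its change in bond order, and C4-O3 stands at 65% of its change in bond order.

B: Where does C5-C9 stand against the other two?

A: At the transition state, C9-O3 is further along than C5-C9, and at the transition state, C5-C9 is less advanced than C4-O3.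

B: And the saddle point as a whole?

A: On average the three forming and breaking bonds stand at 53% of their change in bond order at the transition state; the saddle point is central.

B: Two single bonds are given up within a ring of four atoms. How high is the barrier?

A: The calculation gives a barrier of 54.2 kcal/mol in electronic energy at B3LYP-D3/TZVP in the gas phase (above the reactant as the data set optimised it on its own).

B: How do the two sides compare in energy?

A: The calculation gives a reaction energy of 3.7 kcal/mol in electronic energy at B3LYP-D3/TZVP in the gas phase (between the molecules of the two sides, each as the data set optimised it on its own).

B: Then what does the back reaction cost?

A: For that direction the calculation gives a reverse barrier of 50.5 kcal/mol in electronic energy at B3LYP-D3/TZVP in the gas phase (above the separate products, each as the data set optimised it on its own).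

The answer: a barrier of 54.2 kcal/mol in electronic energy at B3LYP-D3/TZVP in the gas phase (above the reactant as the data set optimised it on its own); C9-O3 at 1.64 Å and C5-C9 at 1.78 Å and C4-O3 at 2.02 Å at the transition state.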